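`C[C:6]1=[CH:1][C@H:5]2[CH2:10][CH2:9][C@@H:7]1[C:4](C#N)=[C:2]2C>>C[c:6]1[cH:7][c:4](C#N)[c:2](C)[cH:5][cH:1]1.[CH2:9]=[CH2:10]`

`C[C:2]1=[C:4](C#N)[C@H:7]2[C:6](C#N)=[CH:1][C@@H:5]1[CH2:10][CH2:9]2>>C[c:2]1[cH:5][cH:1][c:6](C#N)[cH:7][c:4]1C#N.[CH2:9]=[CH2:10]`

Taken from left to right as drawn, each of the two reactions is a retro-Diels-Alder loss of an alkene from a bicyclooctadiene to an arene.

In both the methyl member and the cyano member, the left-hand side is one bicyclic molecule with bridgeheads C5 and C7, a methyl group on C2 and a cyano group on C4. The right-hand side of each is a benzene ring with three substituents, plus ethene. Two bonds are gone there, C5-C10 and C7-C9, which tied the saturated bridge to the bridgeheads. C9-C10 rises to a double bond. C5-C1, C5-C2, C6-C7 and C7-C4, drawn single on the left-hand side, gain double-bond character in the arene ring. C1-C6 and C4-C2, drawn double on the left-hand side, are ring bonds of the arene on the right-hand side. The one group that differs stands on C6: a methyl group in the methyl member, a cyano group in the cyano member. On the left-hand side the group sits on a doubly bonded carbon next to C7, an end of the breaking bond C7-C9. On the right-hand side it stands on ring carbon C6, between C1 and C7, and the ethene does not carry it.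

Either member's reaction energy is a difference between the separate, relaxed molecules of the two sides: right-hand side less left-hand side; the same structures, those optimised in the gas phase, are used in both media; the reaction energies compared are electronic ones, from the single level B3LYP-D3(BJ)/def2-SVP; which member has the lower, that is the more negative, reaction energy is said only for differences above 1.0 kcal/mol. In the gas phase, 3.9 kcal/mol is computed as the reaction energy of the methyl member, 4.9 kcal/mol as that of the cyano member; with a difference of 1.0 kcal/mol no lower member is named. The methyl member's reaction energy in a conductor-like polarizable continuum model of toluene amounts to 3.6 kcal/mol, the cyano member's to 5.2 kcal/mol; the two differ by 1.6 kcal/mol, with the methyl member the lower. The difference, the cyano member's reaction energy less the methyl member's, is what a formal exchange would cost or give: the cyano member's reaction forwards together with the methyl member's backwards. As the medium changes, the methyl member's reaction energy shifts by -0.3 kcal/mol, the cyano member's by +0.3 kcal/mol; the difference reads +1.0 kcal/mol in the gas phase and +1.6 kcal/mol in the conductor-like model of toluene and so changes by 0.6 kcal/mol. From 79 reactions of this class 74 pairs were formed and counted: the median sizes are 0.7 kcal/mol for the shift of a reaction energy and 0.1 kcal/mol for the change of a difference; in eight pairs out of ten the change stays at 0.4 kcal/mol or less; a lower member is named in the gas phase in 34 pairs; in the conductor-like model of toluene that member stays lower in 33, gives way in none, and the call is too close in 1; the pairs counted for the class include this pair. If a pair is a new one of this class, take the difference in the conductor-like model of toluene to be its value in the gas phase: within 0.4 kcal/mol of that value eight times out of ten; in 33 of the 34 ranked pairs the lower member stays the same; a difference changes by 0.1 kcal/mol in the median, a reaction energy on its own shifts by 0.7 kcal/mol: at least twice as much; the 0.4 kcal/mol reflects how the differences scatter, not how accurate the continuum model is. Carried over unchanged, this pair's difference would be off by 0.6 kcal/mol, outside the 0.4 kcal/mol allowed; and a ranking is possible in the conductor-like model of toluene (the methyl member lower) but not in the gas phase.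

How often such an estimate holds was counted on some computed cases of the class; for further cases it may hold less often.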